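A: On seeing `c1(N(CC)c2cc(C3CCCCC=3)ccc2C)c[c:1](c(C#N)cc1)[Cl:2].c1[n-:4]ccc1>>c1(C)c(N(c2ccc(C#N)[c:1](c2)-[n:4]2cccc2)CC)cc(C2CCCCC=2)cc1.[Cl-:2]`, the forecaster thought that N4 should attack C1 and that chloride should leave.

B: What happens here is an attack by an anion at an aromatic carbon that bears a halogen. Two bonds change: C1-N4 forms and C1-Cl2 breaks. What did the forecaster make of the ring that carries C1?

A: The forecaster reasoned that the cyano group next to C1 would take up the charge on the ring. It reasoned that the tertiary amino group para to the cyano group would feed electrons into it and weaken its acceptor power. The forecaster judged the ring only moderately activated.

B: And the attacking partner?

A: The forecaster assumed that the nitrogen lone pair would do the attacking. It judged the charge of the pyrrolide stabilized and the anion a weak nucleophile. Chloride was thought to be a good leaving group. From the ring and the nucleophile the forecaster inferred its barrier.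

B: What did it picture for the two bonds at the saddle point?

A: The forecaster expected one concerted act with no stable addition intermediate. It reasoned that departure would accompany attack, so the carbon-chlorine bond should be stretched noticeably beyond its normal length. The forecaster expected the new bond to be well developed but much longer than a finished one.

B: Now the energies. What is the convention?

A: For all of them, barriers start from the complex of both partners, in gas-phase electronic energy. A neural network potential named OrbMol v2 produced both energies and geometries. The step has a reaction energy of -30.5 kcal/mol, between the path's two minima, with the products still together as one complex.

B: How high is the climb?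

A: The computation shows an 18.4 kcal/mol barrier. The blind guess of 22.0 kcal/mol for the barrier ended up 3.6 kcal/mol too high. One arrangement and conformer of the partners was followed, and a lower one may exist.

B: How far has the new bond come at the transition state?

A: GFN2-xTB gave charges and Wiberg bond orders. The optimised structure shows a C1-N4 bond order of 0.39 at the saddle. For scale, the computed geometries give C1-N4 of length 1.41 Å at the path's product end. Next comes C1-N4 measuring 1.99 Å at the saddle. The guess of 1.80 Å for C1-N4 lay 0.19 Å too short.

B: And the bond to chlorine?

A: Here the computation returns a C1-Cl2 bond order of 0.92. Its reference is C1-Cl2 measuring 1.74 Å at the start of the path. Beside that stands C1-Cl2 measuring 1.77 Å in the transition state. The guess of 2.12 Å for C1-Cl2 proved 0.35 Å too long. The potential was built to copy ωB97M-V/def2-TZVPD. A shift fitted to DFT on similar steps lowered the energy of the saddle point by three tenths of a kcal/mol.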